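`CC(C)[S@@:7]([CH2:1][CH:2]=[CH2:4])=[O:6]`

Start with what hangs on the sulfur S7: an isopropyl group, the oxygen O6 drawn with a double bond, and an allyl chain joined through its methylene carbon C1. The reaction as drawn is `CC(C)[S@@:7]([CH2:1][CH:2]=[CH2:4])=[O:6]>>CC(C)[S:7][O:6][CH2:4][CH:2]=[CH2:1]`.

The step drawn here, read from left to right, is a [2,3]-sigmatropic rearrangement of an allylic sulfoxide or selenoxide (the Mislow-Evans type).

The reactant is a neutral, open-chain molecule, and S7 is drawn as a stereocentre with a set configuration. The allyl chain carries nothing but hydrogens: C1 has two, C2 has one, and C4 at the other end is a terminal methylene with two. C2 and C4 share the double bond of the starting material. Neither end of the chain has a substituent. The one branched group in the molecule is the isopropyl group, attached to S7 through its central carbon, and none of its bonds changes.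

Five atoms take part: S7, O6, C1, C2 and C4. At the saddle point these reacting atoms form a ring of five atoms. C4-O6 forms, a new bond from the oxygen to the end of the chain that was remote from sulfur. C1-S7 breaks, and the chain parts from sulfur at the carbon where it was attached. C2-C1 rises to a double bond, while C4-C2 drops to a single bond and S7-O6 drops to a single bond.

The product is a sulfenate ester, `[CH2:1]=[CH:2][CH2:4][O:6][S:7]C(C)C`. Its oxygen O6 now bears both S7 and C4, S7 bears the isopropyl group and O6, and C1 is the new terminal methylene of the double bond.

Both barriers are electronic energies in the gas phase, counted from the reactant at its lowest located minimum, on geometries from B3LYP-D3(BJ)/def2-SVP.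

From B3LYP-D3(BJ)/def2-SVP to B3LYP-D3(BJ)/def2-TZVP this step's barrier goes from 14.8 kcal/mol to 21.0 kcal/mol: by +6.2 kcal/mol.

Among the 99 steps of its class computed alike the median move is +5.9 kcal/mol; between +2.4 kcal/mol and +7.2 kcal/mol lie eight of ten: this step lies inside that span.

What to allow for on a next step of this class computed alike: 3.5 kcal/mol around the barrier at B3LYP-D3(BJ)/def2-SVP with the class's median added, as in eight of ten or more of these steps.

This step's own sum, 20.7 kcal/mol, misses its barrier at B3LYP-D3(BJ)/def2-TZVP by 0.3 kcal/mol: within the allowance; with nothing added the two barriers lie 6.2 kcal/mol apart; this step is itself among the 99 steps counted.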